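Which bonds have to be made and broken in the step `[CH:3]#[N+:9][CH2-:2].CS[CH:1]=[CH2:6]>>CS[C@H:1]1[CH:3]=[N:9][CH2:2][CH2:6]1`, and what barrier does the calculation give it? The step drawn here, read from left to right, is a 1,3-dipolar cycloaddition of a nitrile ylide to an alkene. C3-C1 and C2-C6 form as two new bonds, and the drawing has none that breaks outright. In the ylide `[CH:3]#[N+:9][CH2-:2]`, C3 carries one hydrogen and a triple bond to the positively charged N9, and C2 is a methylene end with the formal negative charge, singly bonded to N9. The alkene `[CH2:6]=[CH:1]SC` carries a methylthio group and one hydrogen on C1, and C6 is a methylene end. C1-C6 drops to a single bond. The triple bond at N9 appears as a carbon-nitrogen double bond in the neutral product `CS[C@H:1]1[CH:3]=[N:9][CH2:2][CH2:6]1`. That product is a five-membered ring of C1, C3, N9, C2 and C6, with C1 a stereocentre bearing the methylthio group. Every barrier is taken from the separated molecules; the barriers told here are electronic energies, all at B3LYP-D3(BJ)/def2-SVP; every structure stays as optimised in the gas phase; a solvent model changes the energy alone. In the gas phase this step's barrier is 7.3 kcal/mol; in a conductor-like polarizable continuum model of toluene it is 8.4 kcal/mol; that makes a shift of +1.1 kcal/mol. Taking the 166 counted steps of the class together, the shift of the barrier has +1.0 kcal/mol as its median and +0.5 kcal/mol to +1.5 kcal/mol as the span of eight in ten; this step, itself counted, lies within that span. As for a further step of this class, to get the barrier in the conductor-like model of toluene, add 1.0 kcal/mol to the one in the gas phase; the margin that goes with the estimate is 0.5 kcal/mol, the span's greatest distance from the median; the margin takes up the spread of the shift: how near a continuum model comes to a real solvent is another matter. Worked through for this step, 7.3 kcal/mol plus 1.0 kcal/mol equals 8.3 kcal/mol; in the conductor-like model of toluene the calculation finds 8.4 kcal/mol, so that 0.1 kcal/mol lies between the two, inside the margin; without the 1.0 kcal/mol of the rule the gap is 1.1 kcal/mol.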